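The question is where the transition state lies on the path of the reaction `N#CCC1(CC#N)CC[C:8](=[O+:4][O-:2])CC1>>N#CCC1(CC#N)CC[C:8]2(CC1)[O:4][O:2]2`, how high the barrier is, and how far the new bond has come at points along the way.

At the reactant end of the path stands `N#CCC1(CC#N)CC[C:8](=[O+:4][O-:2])CC1`. Its skeleton is a six-membered ring of carbon atoms. One ring carbon carries two side chains, each a methylene group ending in a cyano group. The ring carbon opposite to it is C8. C8 has three neighbours: two ring carbons and O4, joined to it by a double bond. O4 bears a formal positive charge. O2 is bonded to O4 alone and bears a formal negative charge.

At the product end of the path stands `N#CCC1(CC#N)CC[C:8]2(CC1)[O:4][O:2]2`. This structure holds no formal charges, and a three-membered ring with two oxygen atoms in it shares one carbon with the six-membered ring. That shared carbon is C8, now with four neighbours, and the two oxygen atoms are O4 and O2. Set side by side, the two drawings show one bond that forms: C8-O2. C8-O4 drops to a single bond. The ring carbons, the side chains and both cyano groups keep their bonds as drawn.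

As drawn, from left to right, this step is a closure of a carbonyl oxide to a dioxirane.

The height of the barrier and the place of the transition state come from the calculation, followed along the path from the reactant end to the product end. For the energies, here the level is B3LYP-D3(BJ)/def2-SVP in the gas phase, energies are told in electronic energy and a barrier is measured from the minimum at the reactant end of the path, save where something else is named. For the bonds, by bond order is meant the Wiberg bond order in the IAO basis. The path has a single stage.

How high is the barrier? The calculation gives a barrier that comes to 22.0 kcal/mol in electronic energy above the minimum at the reactant end of the path at B3LYP-D3(BJ)/def2-SVP in the gas phase. Beside it stands a barrier that comes to 19.1 kcal/mol in electronic energy above the minimum at the reactant end of the path at ωB97M-V/def2-TZVP//B3LYP-D3(BJ)/def2-SVP in the gas phase.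

Where does the transition state lie? 1% of the stretch of the path in which the bonds change lies before the transition state. Judged by how far the bond change has come at the transition state, 6% (under 40% early, over 60% late), the transition state is early; the per cent of the stretch says where it lies on the way, which is another measure.

On the atoms C8 and O2, the point at 1% of the stretch of the path in which the bonds change has an electronic energy at B3LYP-D3(BJ)/def2-SVP in the gas phase of 22.0 kcal/mol above the minimum at the reactant end of the path, with 2.02 Å for C8-O2 (bond order 0.35).

At what point of the stretch is C8-O2 half changed? C8-O2 is half changed at 40% of the stretch of the path in which the bonds change.

On the same atoms C8 and O2, the point at 74% of the stretch of the path in which the bonds change has an electronic energy at B3LYP-D3(BJ)/def2-SVP in the gas phase of 0.4 kcal/mol below the minimum at the reactant end of the path, with 1.60 Å for C8-O2 (bond order 0.80).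

From the point at 74% of that stretch the energy has 21.2 kcal/mol yet to fall to the minimum at the product end of the path. The step as a whole has a -21.6 kcal/mol reaction energy in electronic energy between the minima at the two ends of the path at B3LYP-D3(BJ)/def2-SVP in the gas phase.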